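Student: What happens in this step, bond by bond, and how far does its reaction energy depend on the way it is counted?

Tutor: Let us begin with the groups on the reacting atoms, as the drawing gives them: `COC(=O)C[C-:1]([N+:8]#[C:6]C)[C:5](C)=[O:4]>>COC(=O)C[c:1]1[n:8][c:6](C)[o:4][c:5]1C`.

The step drawn here, read from left to right, is a ring closure of a C-acyl nitrile ylide to an oxazole.

The left side is a single open-chain molecule. C1 bears the formal negative charge and a methylene arm that ends in the methyl ester group. N8, attached to C1, bears the formal positive charge and is joined by a triple bond to C6, and C6 carries a methyl group. C1 also bears the acetyl group, in which C5 is the carbonyl carbon and O4 the carbonyl oxygen; C5 has a methyl group of its own. The right side is also a single molecule, a neutral oxazole with a ring of five atoms. One new bond appears: C6-O4 forms, joining the carbonyl oxygen to the methyl-bearing carbon at the far end of the triple bond, and this closes the ring. No bond breaks outright. C5-O4 drops to a single bond, C1-C5 rises to a double bond, and C6-N8 drops from a triple to a double bond. The formal charges on C1 and N8 are gone on the product side.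

A single level serves throughout, B3LYP-D3(BJ)/def2-SVP in the gas phase, for geometries and harmonic frequencies too; both reaction energies are differences between the reactant and the product, each at its lowest located minimum, product side less reactant side; the class is one in which one molecule becomes another; each species counts as an ideal gas at 1 atm, 298.15 K; what is called the entropy term is minus the temperature times the change of entropy: plus where entropy is lost, minus where it is gained.

The electronic reaction energy of this step, -40.0 kcal/mol, becomes -36.2 kcal/mol in free energy: the correction amounts to +3.8 kcal/mol.

Of this correction +1.6 kcal/mol is zero-point energy and thermal enthalpy and +2.2 kcal/mol the entropy term.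

Class aside, over 17,607 computed steps in which one molecule becomes another, none larger than 26 non-hydrogen atoms, the correction has a median of +0.1 kcal/mol, and four in five lie between -1.6 kcal/mol and +3.1 kcal/mol; a step of an unknown class can go by the rule by the count of molecules: its electronic reaction energy alone, with a margin of 3.0 kcal/mol.

Taken by itself, this class has 54 counted steps with a median correction of +4.0 kcal/mol, and +2.9 kcal/mol to +4.7 kcal/mol holds four in five; the step told here stands inside that range.

Knowing the class sharpens the estimate: add 4.0 kcal/mol to the electronic reaction energy of a further step to reach the one in free energy, margin 1.1 kcal/mol (how far that range reaches from its median: at least four in five of the counted steps stay within that margin); both margins are on the correction between the two kinds of energy, neither on the level's own error.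

This step by the count of molecules: -40.0 kcal/mol unchanged, against -36.2 kcal/mol from the calculation, a gap of 3.8 kcal/mol, outside the count's margin of 3.0 kcal/mol.

By the class's median, -40.0 kcal/mol plus 4.0 kcal/mol, the estimate for this step is -36.0 kcal/mol: a gap of 0.2 kcal/mol to the computed -36.2 kcal/mol, inside the class's margin of 1.1 kcal/mol; on this step the class's rule is the closer of the two. With the geometries unchanged, a better level, ωB97M-V/def2-TZVP, gives this step an electronic reaction energy of -48.8 kcal/mol.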